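The question is which bonds are made and broken in the step `C[C:1]1=[CH:8][CH2:2][S:9](=O)(=O)[CH2:3][CH:5]=[C:7]1c1ccoc1>>C/[C:1]([CH:8]=[CH2:2])=[C:7](\c1ccoc1)[CH:5]=[CH2:3].O=[S:9]=O`, what stands on each side, and what the step's place in its class says of a further step of that class.

C2-S9 and C3-S9 break. C2-C8, C1-C7 and C5-C3 each rise to a double bond. C8-C1 and C7-C5 each drop to a single bond.

As drawn, from left to right, this step is a cheletropic loss of sulfur dioxide from a 2,7-dihydrothiepine 1,1-dioxide to a hexa-1,3,5-triene whose middle double bond is cis along the chain. In the triene that forms, the chain runs cis through the middle double bond, so the two other groups on that bond, one of them a methyl group, stand cis to each other; whether the bond is labelled E or Z depends only on the priority ranks of its groups.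

The reactant is one molecule, a seven-membered ring of one sulfur and six carbons. From S9 the ring runs through C2, C8, C1, C7, C5 and C3 and closes at S9. S9 carries two oxygens, each by a double bond, and its two ring neighbours, C2 and C3, are methylene carbons. C8 and C5 each carry one hydrogen. C1 carries a methyl group. C7 carries a furan ring, bonded through a ring carbon that is not next to the furan oxygen.

The product side holds two molecules with the same atoms between them. One is the open-chain triene, whose six chain carbons are the six former ring carbons. C2 and C3 are its two methylene ends, double-bonded to C8 and C5 respectively, and C1 and C7 are the two carbons of its middle double bond. The other molecule is sulfur dioxide, in which S9 is bonded to its two oxygens and to no carbon.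

Only the level of the energy changes: the geometries are those of B3LYP-D3(BJ)/def2-SVP; all energies are electronic energies in the gas phase; reaction energies are differences between the separate, relaxed molecules of the two sides. This step's reaction energy is 16.8 kcal/mol at B3LYP-D3(BJ)/def2-SVP and 24.3 kcal/mol at ωB97M-V/def2-TZVP: the reaction energy shifts by +7.5 kcal/mol. Within the class, over 137 counted steps, the shift has a median of +7.2 kcal/mol, eight of ten from +5.3 kcal/mol to +8.6 kcal/mol; this step is among those counted and lies inside that span. Given a further step of the class, add 7.2 kcal/mol to its reaction energy at B3LYP-D3(BJ)/def2-SVP to estimate the one at ωB97M-V/def2-TZVP, with a margin of 1.9 kcal/mol (how far the span above reaches from its median); such a margin covers the move from one level to the other and says nothing of the error left at the second. This step by the rule: 16.8 kcal/mol plus 7.2 kcal/mol comes to 24.0 kcal/mol; the calculation at ωB97M-V/def2-TZVP has 24.3 kcal/mol, a gap of 0.3 kcal/mol, inside the margin.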